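Which groups sit on the reacting atoms of `[H]/N=[C:7](N)/[N:6]=[C:8](/C)[N:9](C)N>>[H]/N=[C:7](\N)[N:9](C)N.C[C:8]#[N:6]`? What changes in this step is this: a carbon-nitrogen bond forms, two carbon-nitrogen bonds break and a carbon-nitrogen double bond becomes a triple bond; the class of this step holds steps that start from one molecule, taken from a public data set and computed anew, that share one pattern of such changes with it. The class takes in which changing bonds share an atom and leaves out all else in a structure; in size the members go up to 9 non-hydrogen atoms.

The reactant is a single open-chain molecule with no ring, and its reacting atoms lie along the chain in the sequence C7, N6, C8, N9. C7 carries an imino group, through a carbon-nitrogen double bond, and an amino group, and a single bond joins it to N6. N6 carries no group of its own and is doubly bonded to C8. C8 carries a methyl group and is singly bonded to N9. N9 carries a methyl group and an amino group.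

Which bonds are lost? C7-N6 breaks, and N9-C8 breaks in the same step. At the saddle point C7, N6, C8 and N9 form a ring of four atoms.

What is new in the products? C8-N6 rises to a triple bond, which gives acetonitrile, with the methyl group on C8 and nothing further on N6. N9-C7 forms in the second product, where C7 now bears the imino group, the amino group and N9, and N9 bears its methyl group, its amino group and C7.

On geometries from B3LYP-D3(BJ)/def2-SVP throughout: electronic energies in the gas phase, with barriers from the minimum at the reactant end of the path.

-1.3 kcal/mol: by so much this step's barrier moves from M06-2X/def2-TZVP, 59.7 kcal/mol, to ωB97M-V/def2-TZVP, 58.4 kcal/mol. Its class, 36 steps computed alike, has a median of -1.3 kcal/mol for that change, with eight of ten from -2.0 kcal/mol to -0.4 kcal/mol: this step lies inside that span. Take the barrier at M06-2X/def2-TZVP of a next step computed alike and add the median of its class; the barrier at ωB97M-V/def2-TZVP should lie within 0.9 kcal/mol of that: it held in eight of ten or more of these steps. With nothing added this step's barriers at M06-2X/def2-TZVP and at ωB97M-V/def2-TZVP lie 1.3 kcal/mol apart; once the median is added the distance is 0.0 kcal/mol (the sum: 58.4 kcal/mol): within the allowance. This step is itself among the 36 steps counted.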